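The forecaster saw the two drawn structures, the list of bonds that change, and the level and medium of the calculation; it saw no geometry and no energy. The reaction is `[H]/[O+:4]=[C-:2]\[CH:6](N)[C:7](N)=C(C)C>>CC(C)=[C:7](N)/[C:2]([OH:4])=[CH:6]\N`. In the reactant `[H]/[O+:4]=[C-:2]\[CH:6](N)[C:7](N)=C(C)C`, C2 is drawn with a negative formal charge and O4, which carries a hydrogen, with a positive one. C2 is bonded to C6. C6 carries a hydrogen, an amino group and C7. C7 carries a second amino group and is doubly bonded to a carbon with two methyl groups. In the product `CC(C)=[C:7](N)/[C:2]([OH:4])=[CH:6]\N`, C7 is bonded to C2 and C6 is not bonded to C7. Between the two drawings C7-C6 breaks and C2-C7 forms. C2, C6 and C7 make up a ring of three atoms at the transition state.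

The forecaster reasoned that C2 is a carbene centre and that the step is a shift of C7 onto it. It reasoned that the amino group on C7 enriches the migrating alkenyl group, so that its pi electrons could reach toward C2 while the bond to C6 is still largely intact. On the barrier, the forecaster argued that the amino group on C6 should steady the positive character arising at C6 and should thereby ease the step. The forecaster thought that the hydroxyl group on C2 tames the carbene, so that some barrier should remain. The forecaster judged that turning a carbene into a conjugated enol should release much energy, and it therefore expected an early transition state. C7-C6 was expected to be only mildly stretched there, and C2-C7 was expected to be still long.

The geometry comes next. At the saddle point the calculation gives C7-C6 at 1.80 Å and C2-C7 at 1.77 Å at the transition state. Set side by side, C7-C6 at the transition state, 1.80 Å, and C2-C7, 1.77 Å, are about the same. For what follows, bond orders are Wiberg bond orders in the IAO basis and charges are IAO charges, at B3LYP-D3(BJ)/def2-SVP on the data set's geometries. The calculation gives C7-C6 with a bond order of 0.54 at the transition state and C2-C7 with a bond order of 0.56. On how far each has changed: C7-C6 stands at 42% of its change in bond order, and C2-C7 stands at 48% of its change in bond order. For the pair, the two forming and breaking bonds have made 45% of their change in bond order on average. The two other bonds of the reacting atoms appear as C2-O4 with a bond order of 1.12 and C2-C6 with a bond order of 1.21. The three ring atoms carry a charge of -0.10 e on C2, a charge of 0.08 e on C7 and a charge of 0.02 e on C6.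

The question of height needs a convention: energies are given in electronic energy at B3LYP-D3/TZVP in the gas phase, unless something else is named, and a barrier is counted from the reactant as the data set optimised it on its own. The energies are the RGD1 data set's own, at B3LYP-D3/TZVP; the set assigned the saddle point to this reaction with a trained classifier and reports no path followed from it at a DFT level; bond orders and charges are ours, at B3LYP-D3(BJ)/def2-SVP on the data set's geometries. The data set lists this step in the opposite direction: the side told here as the reactant is the one that it lists as the product, and the barrier told here is counted from the data set's own energies of the saddle point and of that side. For the shift of C7 the calculation gives a barrier of 26.5 kcal/mol in electronic energy at B3LYP-D3/TZVP in the gas phase (above the reactant as the data set optimised it on its own). Between the two sides it gives a reaction energy of -42.7 kcal/mol in electronic energy at B3LYP-D3/TZVP in the gas phase (between the molecules of the two sides, each as the data set optimised it on its own). The back reaction has a reverse barrier in electronic energy at B3LYP-D3/TZVP in the gas phase (above the product as the data set optimised it on its own) that comes to 69.2 kcal/mol.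

The verdicts can now be taken item by item. On the breaking bond: the blind forecast of 1.78 Å for C7-C6 at the transition state is 0.02 Å shorter than the calculated value and counts as a hit. On the forming bond: the forecast of 2.10 Å for C2-C7 is 0.33 Å longer than the calculated value. On the position of the saddle point: the blind forecast that the transition state would be early does not hold: the saddle point is central. On the height: the blind forecast of 14.0 kcal/mol for the barrier in electronic energy at B3LYP-D3/TZVP in the gas phase (above the reactant as the data set optimised it on its own) lies 12.5 kcal/mol under the calculated value.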